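Reading the groups off the drawing, `CC(C)[C-:1]([N+:8]#[C:4]C)[C:7](C)=[O:9]>>CC(C)[c:1]1[n:8][c:4](C)[o:9][c:7]1C`: on the left, C1 carries an isopropyl group, an acetyl group and N8. The acetyl carbon is C7, which holds a methyl group and the carbonyl oxygen O9. N8 is triple-bonded to C4, and C4 bears a methyl group. Formal charges as drawn: minus on C1, plus on N8. There is no ring anywhere on the left, and this is one molecule going to one molecule.

Now trace the backbone from one end to the other: O9, C7, C1, N8, C4. O9 and C4 are its two ends, and on the left nothing joins them. On the right they are bonded, so a ring closes: C4-O9 forms. No bond breaks in this step; everything else is a reshuffling among bonds already present. C7-O9 drops to a single bond, and the carbonyl group is gone. C1-C7 rises to a double bond. C4-N8 drops from a triple to a double bond, if the ring is written with localised bonds.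

The product as drawn is a five-membered ring of three carbons, one nitrogen and one oxygen, with no formal charges left. The isopropyl group stands on the ring carbon next to nitrogen. One methyl group stands on the carbon between oxygen and nitrogen, the other on the carbon next to oxygen. None of these three groups has a bond that changes.

Each number in a solvent rests on single points at the gas-phase geometries, in electronic energy at B3LYP-D3(BJ)/def2-SVP, and is set against the gas phase; the barrier is counted from the minimum at the reactant end of the path; up to 0.5 kcal/mol counts as about the same. The calculation gives this step a barrier of 2.0 kcal/mol in the gas phase. With the conductor-like model, acetonitrile raises the barrier by 1.5 kcal/mol; toluene raises it by 0.8 kcal/mol. With SMD, acetonitrile raises the barrier by 1.7 kcal/mol; toluene raises it by 1.2 kcal/mol. For each solvent the two continuum models, the conductor-like one and SMD, give barriers within 0.5 kcal/mol of each other. By charge is meant the IAO charge. The labelled atoms are C1, the carbon with the isopropyl group; C7 and O9 of the acetyl group; and N8 and C4 of the triple bond; at them C4-O9 forms, C1-C7 rises to a double bond, C4-N8 drops to a double bond and C7-O9 drops to a single bond. Signs aside, the labelled atoms bear about as much charge at the transition state as at the reactant end of the path. Take 100 steps computed alike whose labelled atoms bear about as much charge, signs aside, at the transition state: acetonitrile in the conductor-like model lowers the barrier in 46 of them, leaves it about the same in 36 and raises it in 18; this step is among the 18 with the higher barrier; in SMD acetonitrile raises this step's barrier.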